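The cyanomethyl member: `N#CC[C:7]#[N+:3][S-:2].C[C:4](C)=[CH:5]OC(F)(F)F>>C[C:4]1(C)[S:2][N:3]=[C:7](CC#N)[C@H:5]1OC(F)(F)F`. The methyl member: `C[C:7]#[N+:3][S-:2].C[C:4](C)=[CH:5]OC(F)(F)F>>C[C:7]1=[N:3][S:2][C:4](C)(C)[C@@H:5]1OC(F)(F)F`. The pair shown is made of two reactions of a single class: from left to right as drawn, a 1,3-dipolar cycloaddition of a nitrile sulfide to an alkene each time.

The two members differ at one position: the group on C7 is cyanomethyl in the cyanomethyl member and methyl in the methyl member. Each left-hand side holds two separate molecules. One is the nitrile sulfide, the chain C7, N3, S2, with a triple bond between C7 and N3, a positive formal charge on N3 and a negative formal charge on S2. The other is an alkene, the same in both members: C4 bears two methyl groups, C5 bears a hydrogen and a trifluoromethoxy group, and a double bond joins C4 and C5. Each right-hand side holds one molecule, a five-membered ring of S2, N3, C7, C5 and C4, and both formal charges are gone. Two bonds are new: C7-C5 forms between the nitrile sulfide's carbon and the alkene carbon bearing the trifluoromethoxy group, and S2-C4 forms between the sulfur end and the alkene carbon bearing the two methyl groups. C7-N3 drops to a double bond, and C5-C4 drops to a single bond. The varied group stands directly on C7 on both sides, an atom whose bonds change. In the cyanomethyl member, a methylene carbon is attached to C7, and the cyano group stands on that methylene, one atom removed from C7.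

In the solvent model no structure is relaxed again: reactants and products stand as optimised in the gas phase; both reaction energies are defined alike: the difference between the separate, relaxed molecules of the two sides, with the left-hand side subtracted; the level B3LYP-D3(BJ)/def2-SVP and electronic energy are common to the four reaction energies; lower means more negative or less positive, and a lower member is named only where the two differ by more than 1.0 kcal/mol. Taken in the gas phase, the reaction energy is -48.7 kcal/mol in the cyanomethyl member's case and -41.4 kcal/mol in the methyl member's, so that the cyanomethyl member lies 7.3 kcal/mol lower. For the reaction energy in a conductor-like polarizable continuum model of acetonitrile the calculation returns -45.1 kcal/mol for the cyanomethyl member and -37.4 kcal/mol for the methyl member; the cyanomethyl member's reaction energy is the lower of the two, by 7.7 kcal/mol. The difference, the methyl member's reaction energy less the cyanomethyl member's, is what a formal exchange would cost or give: the methyl member's reaction forwards together with the cyanomethyl member's backwards. The cyanomethyl member's reaction energy shifts by +3.6 kcal/mol between the gas phase and the conductor-like model of acetonitrile; the methyl member's shifts by +4.0 kcal/mol; the difference was +7.3 kcal/mol and becomes +7.7 kcal/mol: a change of 0.4 kcal/mol. In this class, where 1,131 pairs of 621 reactions are counted, one reaction energy shifts by 2.7 kcal/mol and a pair's difference by 0.8 kcal/mol (median sizes); in eight pairs out of ten the difference changes by 1.6 kcal/mol at most; a lower member is named in the gas phase in 879 pairs; in the conductor-like model of acetonitrile that member stays lower in 811, gives way in 2, and the call is too close in 66; this pair was itself counted. If a further pair from the class is to be judged, carry the difference in the gas phase over unchanged; eight times out of ten the difference in the conductor-like model of acetonitrile lies within 1.6 kcal/mol of that; the lower member stays the lower in 811 of 879 pairs that can be ranked; one reaction energy alone shifts by 2.7 kcal/mol in the median, at least double the 0.8 kcal/mol of a difference; what is measured is the change of medium, not the error of the continuum model. This pair: a change of 0.4 kcal/mol in the difference, within the 1.6 kcal/mol that covers eight pairs in ten; the cyanomethyl member stays the lower member, in the gas phase and in the conductor-like model of acetonitrile.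

How often such an estimate holds was counted on some computed cases of the class; for further cases it may hold less often.

With the geometries unchanged, a better level, ωB97M-V/def2-TZVP, gives gas-phase reaction energies of -56.3 kcal/mol for the cyanomethyl member and -48.1 kcal/mol for the methyl member.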